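What barrier, what lengths for the two forming bonds and what kind of transition state belong to the step `c1ccc([N+:2](=[CH2:6])[O-:7])cc1.C[C:4]#[C:9]c1ccoc1>>C[C:4]1=[C:9](c2ccoc2)[CH2:6][N:2](c2ccccc2)[O:7]1`? Seeing these structures, the forecaster thought that the triple bond would have to bend and give up part of its linear pi system. The forecaster reasoned that an alkyne should therefore be a poorer partner than an alkene. As drawn, from left to right, this step is a 1,3-dipolar cycloaddition of a nitrone to an alkyne. Partner A is `[CH2:6]=[N+:2]([O-:7])c1ccccc1`, which bears N2, C6 and O7, and partner B is `C[C:4]#[C:9]c1ccoc1`, which bears C4 and C9. In partner A, N2 carries the phenyl ring and is bonded to both the methylene carbon C6 and the oxygen O7. In partner B, C4 carries the methyl group, C9 carries the furan ring, and the two are joined by the triple bond. Two bonds form, C6-C9 and O7-C4, so a ring of five atoms closes that holds C4, C9, C6, N2 and O7. The product keeps a double bond between C4 and C9, and the methyl group and the furan ring stay on those carbons, while the C6-N2 double bond drops to a single bond.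

The forecaster reasoned that the methyl and furyl groups would give the triple bond no electron-withdrawing activation. It concluded that the bending and the missing activation would both burden the barrier. The forecaster expected the carbon-carbon bond to the furyl-bearing carbon to run ahead of the carbon-oxygen bond, and it reasoned that the carbon-oxygen distance would stay the longer of the two at the transition state. Both distances should stay well above their final values, and the alkyne should be only moderately bent. From this the forecaster judged that the transition state would be central.

The calculation locates a saddle point with a single imaginary frequency of 374i cm-1, and the path has a single stage. Along that path the carbon-carbon bond reaches C6-C9 measuring 1.51 Å at the product end of the path, and the saddle point has C6-C9 measuring 2.22 Å at the transition state. The forecast of 2.20 Å for C6-C9 proved 0.02 Å too short, which counts as a hit. For the carbon-oxygen bond the path ends with O7-C4 measuring 1.36 Å at the product end of the path, and the saddle point carries O7-C4 measuring 2.15 Å at the transition state. The forecast of 2.35 Å for O7-C4 proved 0.20 Å too long. The guess that the carbon-oxygen distance would be the longer of the two at the transition state does not hold.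

The bond orders are of Wiberg's kind, in the IAO basis and the charges are IAO charges, at B3LYP-D3(BJ)/def2-SVP. On that scale, the bond order of C6-C9 at the transition state, 0.32, and that of O7-C4, 0.28, are about the same. Within the partners themselves, the saddle point has C6-N2 with a bond order of 1.38 at the transition state, C9-C4 with a bond order of 2.39 and N2-O7 with a bond order of 1.21. How far have the forming bonds come? C6-C9 has made 32% of its change in bond order, and O7-C4 has made 27% of its change in bond order. The two forming bonds have made 29% of their change in bond order on average. The structure also has a synchronicity of 0.91 at the transition state. Now the look of the transition state. The blind forecast that the transition state would be central does not hold: this is an early transition state.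

Turning to the atoms that meet in the carbon-carbon bond, the reactant end has C6 with a charge of -0.25 e at the reactant end of the path, and the saddle point has C6 with a charge of -0.18 e at the transition state. For its partner atom, the reactant end has C9 with a charge of -0.09 e at the reactant end of the path, and the saddle point has C9 with a charge of -0.11 e at the transition state. The atoms of the carbon-oxygen bond start from O7 with a charge of -0.51 e at the reactant end of the path and reach O7 with a charge of -0.45 e at the transition state, then C4 with a charge of -0.03 e at the reactant end of the path and C4 with a charge of 0.04 e at the transition state. On the orbital side, the gap from the HOMO of partner A to the LUMO of partner B at B3LYP-D3(BJ)/def2-SVP, 5.9 eV, is larger than the gap from the HOMO of partner B to the LUMO of partner A at B3LYP-D3(BJ)/def2-SVP, 4.5 eV.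

The energies come next. Unless something else is named, barriers are counted from the separated molecules and given in electronic energy, in the gas phase, at ωB97M-V/def2-TZVP//B3LYP-D3(BJ)/def2-SVP. Each partner pays for its new shape, and the electronic distortion energy of partner B at B3LYP-D3(BJ)/def2-SVP in the gas phase, 11.1 kcal/mol, is larger than that of partner A, 9.5 kcal/mol. Against that cost stands an electronic interaction energy of -14.1 kcal/mol between the two distorted partners at the transition state at B3LYP-D3(BJ)/def2-SVP in the gas phase. For the whole step the calculation gives a reaction energy that comes to -53.3 kcal/mol between the separate, relaxed molecules of the two sides, in electronic energy at ωB97M-V/def2-TZVP//B3LYP-D3(BJ)/def2-SVP in the gas phase. The geometry calculation itself yields a barrier that comes to 6.6 kcal/mol above the separated molecules, in electronic energy at B3LYP-D3(BJ)/def2-SVP in the gas phase. The climb to the saddle point finally stands as a barrier that comes to 11.0 kcal/mol above the separated molecules, in electronic energy at ωB97M-V/def2-TZVP//B3LYP-D3(BJ)/def2-SVP in the gas phase. The blind forecast of 18.0 kcal/mol for the barrier in electronic energy above the separated molecules at ωB97M-V/def2-TZVP//B3LYP-D3(BJ)/def2-SVP in the gas phase proved 7.0 kcal/mol too high.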